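Look at the open chain `O[C:5](O[N:3]=[CH2:1])=[O:4]` and see what sits next to the reacting atoms. C1 is a methylene end, joined by a double bond to N3. N3 carries an oxygen, and that oxygen leads on to C5. C5 bears a hydroxyl group and the double bond to O4. In the product `O[C:5]12O[N:3]1[CH2:1][O:4]2` two new bonds appear: C5-N3 forms, and C1-O4 forms. The reacting atoms C5, N3, C1 and O4 make a ring of four. The linking oxygen with C5 and N3 makes a ring of three. C5-O4 drops to a single bond, and C1-N3 drops to a single bond.

What would you guess from the drawings alone? A forecaster who saw only the structures reasoned that the lone pair on N3 would reach for the carbonyl carbon C5. It thought that this would push electron density onto O4, and that O4 would then swing onto C1. The forecaster judged the carbonyl oxygen a poor nucleophile toward C1, so it expected the opposite sequence to be less attractive. It expected the gap between the two events to be wide enough to give the path two stages through a single transition state. The forecaster reasoned that both new rings are small and that two double bonds are given up, so the transition state should look like the product and lie late. The forecaster argued that a thermal closure of four centres to such a product should be costly, and it committed to a figure for the barrier on those grounds.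

Now walk the path from the reactant end. Two conventions come before anything else. For energies, barriers are counted from the minimum at the reactant end of the path; unless something else is named they are given in electronic energy, in the gas phase, at B3LYP-D3(BJ)/def2-SVP. For the bonds, charges are IAO charges and bond orders are Wiberg bond orders in the IAO basis.

Where do the two pairs of atoms stand near the start of the stretch? The calculation gives a point to look at: at 23% of the stretch of the path in which the bonds change the electronic energy at B3LYP-D3(BJ)/def2-SVP in the gas phase is 41.8 kcal/mol above the minimum at the reactant end of the path, with C5-N3 at 2.18 Å (bond order 0.03), C1-O4 at 1.93 Å (0.23). Compare the two distances and the two bond orders there for yourself.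

Which bond changes before the other? On the sequence: the blind forecast that C5-N3 would change before C1-O4 along the path does not hold: along the path C1-O4 changes before C5-N3. And how many stages does the path have? On its shape: the forecast that the path would run in two stages does not hold: the path runs in one stage.

Next, ask where the top of the path lies. According to the calculation, the transition state comes at 68% of the stretch of the path in which the bonds change. On its position: the blind forecast that the transition state would be late does not hold: judged by how far the bond changes have come, the transition state is central.

How high is that top? The calculation gives a 65.4 kcal/mol barrier in electronic energy above the minimum at the reactant end of the path at B3LYP-D3(BJ)/def2-SVP in the gas phase. Beside it, on the same geometries, stands a 60.6 kcal/mol barrier in electronic energy above the minimum at the reactant end of the path at ωB97M-V/def2-TZVP//B3LYP-D3(BJ)/def2-SVP in the gas phase. On the height: the blind forecast of 52.0 kcal/mol for the barrier in electronic energy above the minimum at the reactant end of the path at B3LYP-D3(BJ)/def2-SVP in the gas phase came out 13.4 kcal/mol too low.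

What remains to look at beyond the top? Keep your eye on the ring of three, on C5 and N3, near the product end of the stretch, where the calculation shows this: at 96% of the stretch of the path in which the bonds change the electronic energy at B3LYP-D3(BJ)/def2-SVP in the gas phase is 56.4 kcal/mol above the minimum at the reactant end of the path, with C5-N3 at 1.59 Å (bond order 0.74), C1-O4 at 1.45 Å (0.91).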